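`CSc1ccc([N:8]=[N+:3]=[N-:7])cc1.[CH2:6]=[CH2:9]>>CSc1ccc([N:8]2[N:3]=[N:7][CH2:9][CH2:6]2)cc1`

`FC(F)(F)c1cccc([N:8]=[N+:3]=[N-:7])c1.[CH2:6]=[CH2:9]>>FC(F)(F)c1cccc([N:8]2[N:3]=[N:7][CH2:9][CH2:6]2)c1`

The pair shown is made of two reactions of a single class: each time, from left to right as drawn, a 1,3-dipolar cycloaddition of an azide to an alkene.

Same in both reactions: ethene supplies C6 and C9, and the azide chain runs N8, N3, N7, with a benzene ring on N8. On the left-hand side of the 4-(methylthio)phenyl member stand its aryl azide and ethene, two separate molecules; the left-hand side of the 3-(trifluoromethyl)phenyl member is built the same way, with its own aryl azide. On each right-hand side there is one molecule, with a five-membered ring running N8, N3, N7, C9, C6 and back to N8.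

Careful with the labels: N8 bonds to C6, and N7 bonds to C9. So the right-hand side has two bonds the left-hand side lacks, the same pair in both members: N8-C6 forms and N7-C9 forms. C6-C9 drops to a single bond, and N8-N3 drops to a single bond. The formal charges drawn on N3 and N7 are gone from the ring.

The one thing changed between the members is the aryl group on N8. It is attached directly to an atom whose bonds change, on both sides of each reaction. In the 4-(methylthio)phenyl member, the methylthio group sits para to the ring carbon bonded to N8. In the 3-(trifluoromethyl)phenyl member, the trifluoromethyl group sits meta to that carbon. Either way, ring carbons stand between the substituent and N8.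

One definition serves both members: right-hand side less left-hand side, taken between the separate, relaxed molecules of the two sides; what is compared throughout is the electronic reaction energy in the gas phase; a difference of 1.0 kcal/mol or less is too close to call; above that, the lower reaction energy is the more negative or less positive one; the structures of reactants and products were optimised once, at B3LYP-D3(BJ)/def2-SVP, and both levels use them. At B3LYP-D3(BJ)/def2-SVP the reaction energy of the 4-(methylthio)phenyl member is -28.9 kcal/mol and that of the 3-(trifluoromethyl)phenyl member -30.3 kcal/mol; the two differ by 1.4 kcal/mol, with the 3-(trifluoromethyl)phenyl member the lower. For the reaction energy at B3LYP-D3(BJ)/def2-TZVP the calculation returns -22.6 kcal/mol for the 4-(methylthio)phenyl member and -24.0 kcal/mol for the 3-(trifluoromethyl)phenyl member, so that the 3-(trifluoromethyl)phenyl member lies 1.4 kcal/mol lower. Subtracting the 4-(methylthio)phenyl member's reaction energy from the 3-(trifluoromethyl)phenyl member's gives the energy of a formal exchange: the 3-(trifluoromethyl)phenyl member's reaction forwards, the 4-(methylthio)phenyl member's backwards. From B3LYP-D3(BJ)/def2-SVP to B3LYP-D3(BJ)/def2-TZVP, +6.3 kcal/mol is the shift of the 4-(methylthio)phenyl member's reaction energy and +6.3 kcal/mol that of the 3-(trifluoromethyl)phenyl member's: the difference stays at -1.4 kcal/mol, the same to the tenth. In this class, where 837 pairs of 758 reactions are counted, a reaction energy shifts by 6.8 kcal/mol in the median, a difference by 0.5 kcal/mol (sizes only); eight in ten differences change by 1.0 kcal/mol at most; for the 574 pairs that can be ranked at B3LYP-D3(BJ)/def2-SVP, the ranking at B3LYP-D3(BJ)/def2-TZVP is the same in 490, reversed in 1 and too close to call in 83; this pair is one of the pairs counted for the class. If a further pair from the class is to be judged, take the difference at B3LYP-D3(BJ)/def2-TZVP to be its value at B3LYP-D3(BJ)/def2-SVP: within 1.0 kcal/mol of that value eight times out of ten; the lower member stays the lower in 490 of 574 pairs that can be ranked; for a single reaction energy the median shift is 6.8 kcal/mol: at least twice a difference's 0.5 kcal/mol; agreement between the two settings is counted; the accuracy of either level is a separate matter. In this pair the difference is the same to the tenth at both settings, within the rule's 1.0 kcal/mol; the 3-(trifluoromethyl)phenyl member stays the lower member, at B3LYP-D3(BJ)/def2-SVP and at B3LYP-D3(BJ)/def2-TZVP.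

How often such an estimate holds was counted on some computed cases of the class; for further cases it may hold less often.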